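`N#C/[CH:6]=[CH:9]/[CH:5]=[CH2:3].c1ccc([C:4](c2ccccc2)=[S:8])cc1`

Starting from C3-C4 and C6-S8 in `N#C/[CH:6]=[CH:9]/[CH:5]=[CH2:3].c1ccc([C:4](c2ccccc2)=[S:8])cc1>>N#C[C@@H:6]1[CH:9]=[CH:5][CH2:3][C:4](c2ccccc2)(c2ccccc2)[S:8]1`, which bonds have to be made and which broken?

As drawn, from left to right, this step is a hetero-Diels-Alder reaction of a diene with a thiocarbonyl compound.

Two bonds form, C3-C4 and C6-S8. Each links one end of the diene to one atom of the thiocarbonyl group. No bond breaks outright, and no atom leaves either molecule. The double bonds change places instead. C3-C5 drops to a single bond. C9-C6 drops to a single bond. C4-S8 drops to a single bond. C5-C9 rises to a double bond, the one double bond of the new ring.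

Now the molecules that carry these atoms. The diene `[CH2:3]=[CH:5]/[CH:9]=[CH:6]/C#N` is an open chain of four carbons in the sequence C3, C5, C9, C6. C3 is a methylene end with two hydrogens, and C6 bears one hydrogen and the cyano group. The thiocarbonyl compound `[S:8]=[C:4](c1ccccc1)c1ccccc1` has its double bond between C4 and S8. C4 bears two phenyl groups, and S8 bears nothing else.

The product side is a single molecule, `N#C[C@@H:6]1[CH:9]=[CH:5][CH2:3][C:4](c2ccccc2)(c2ccccc2)[S:8]1`, built on a six-membered ring with one sulfur atom in it. In that ring S8 stands between C4 and C6. C6 is a stereocentre, drawn as one enantiomer, with the cyano group on it. C4, with its two identical phenyl groups, is no stereocentre.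

Throughout this class two molecules become one; for both reaction energies the reactant side's energy is taken off the product side's: a difference between the separate, relaxed molecules of the two sides; energies, geometries and harmonic frequencies alike come from B3LYP-D3(BJ)/def2-SVP, gas phase. The electronic reaction energy of this step, -25.1 kcal/mol, becomes -21.6 kcal/mol with zero-point energy: the correction amounts to +3.5 kcal/mol. Zero-point energy is what vibrations hold even at absolute zero, and the correction is its change from the reactant side to the product side; where two molecules join, part of their translation and rotation turns into new vibrations, which add to the product side's zero-point energy. Over 30,156 computed steps of every class in which two molecules become one (up to 28 non-hydrogen atoms), the corrections have +4.5 kcal/mol as their median, and four in five of them lie from +3.4 kcal/mol to +5.6 kcal/mol; for a similar step of a class not counted here the rule by the count of molecules says: add 4.5 kcal/mol to its electronic reaction energy; margin 1.1 kcal/mol. That count is mostly of cycloadditions, though, and a whole class of any kind can lie outside its margin. In this one class 160 steps are counted: median correction +3.9 kcal/mol, four fifths of them between +3.1 kcal/mol and +4.7 kcal/mol; the step told here stands inside that range. For a further step of the class: add 3.9 kcal/mol to its electronic reaction energy to obtain the one with zero-point energy; margin 0.8 kcal/mol, that range's farthest reach from its median, which covers at least four in five of the counted steps; what the margin covers is the correction's spread, not the error of a reaction energy. Worked on this step, the rule by the count of molecules gives -20.6 kcal/mol; the calculation has -21.6 kcal/mol; the two lie 1.0 kcal/mol apart, inside the count's margin of 1.1 kcal/mol. With the class's median instead, -25.1 kcal/mol plus 3.9 kcal/mol makes -21.2 kcal/mol, 0.4 kcal/mol away from the computed -21.6 kcal/mol, inside the class's margin of 0.8 kcal/mol; of the two the class's rule lands nearer.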